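`CC(=O)C1C[C:2]1(C)[C:4]#[N:5]`

C2-N5 and C2-C4: which of these two bonds has to be made and which has to be broken in `CC(=O)C1C[C:2]1(C)[C:4]#[N:5]>>CC(=O)C1C[C:2]1(C)[N+:5]#[C-:4]`, and what do C2, C4 and N5 bear on each side of the step? Sorted by what happens to the bonds, this step stands with steps that start from one molecule, from two public data sets, recomputed at one level, in which likewise a carbon-nitrogen bond forms and a carbon-carbon bond breaks. In the steps of one class the same bonds change and the same ones share an atom; the members have at most 10 non-hydrogen atoms. C2-N5 forms and C2-C4 breaks, and the two bonds share C2. The reactant is a cyclopropane, a ring of three carbon atoms, and C2 is one of those three. The other two ring atoms are a methylene carbon and a methine carbon that bears an acetyl group. Besides its two ring bonds, C2 bears a methyl group and a cyano group. C4 is the carbon of that cyano group and is bonded directly to C2. N5 is its nitrogen, joined to C4 by a triple bond and bonded to no other atom, and neither C4 nor N5 has a formal charge. In the reactant, C2 and N5 are separated by C4, with no bond between them. Reactant and product are isomers. The product is an isocyanide: C2 now bears N5, which has a formal positive charge, and C4, bonded to N5 alone, is the terminal atom with a formal negative charge. In this class one molecule passes through the saddle point; its barriers here are measured from the minimum at the reactant end of the path, at B3LYP-D3(BJ)/def2-SVP, on that level's own geometries and harmonic frequencies, the gas ideal at 1 atm, 298.15 K. Three terms lead from the electronic barrier to the free energy of activation: zero-point energy, thermal enthalpy, and minus the temperature times the entropy, each as a change. This step's barrier is 63.4 kcal/mol in electronic energy and 61.6 kcal/mol in free energy: a correction of -1.8 kcal/mol. 250 of this class's steps give a median correction of -2.0 kcal/mol; their middle four fifths span -3.3 kcal/mol to -1.3 kcal/mol; the step told here lies inside that range. Taking 2.0 kcal/mol off the electronic barrier of each of these steps gave the one in free energy to within 1.3 kcal/mol in at least four cases in five: the margin to keep. Here: 63.4 kcal/mol less 2.0 kcal/mol leaves 61.4 kcal/mol, against 61.6 kcal/mol computed: 0.2 kcal/mol apart, inside the margin.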